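`[Pd:5](<-[C:6]1N(c2c(cc(cc2C)C)C)C=CN1c1c(C)cc(cc1C)C)([C@@H:1](C(=O)OC)[CH2:3]c1c2c(ncnc2n([C@H]2[C@@H]([C@@H](F)[C@@H](CO)O2)O)c1)N)[Cl:4]`

The organic partner is an alkyl chain held on Pd5 through C1, a carbon that also bears a methyl ester group. Its neighbour C3 bears H3 and a fused pyrrole and pyrimidine ring system with an amino group, and the pyrrole nitrogen of that ring system carries a fluorinated sugar ring with a hydroxyl group and a hydroxymethyl arm. The whole step is drawn here: `[Pd:5](<-[C:6]1N(c2c(cc(cc2C)C)C)C=CN1c1c(C)cc(cc1C)C)([C@@H:1](C(=O)OC)[CH2:3]c1c2c(ncnc2n([C@H]2[C@@H]([C@@H](F)[C@@H](CO)O2)O)c1)N)[Cl:4]>>[PdH:5]<-1(<-[C:6]2N(c3c(cc(C)cc3C)C)C=CN2c2c(C)cc(C)cc2C)(<-[CH:3](=[CH:1]1C(=O)OC)c1c2c(N)ncnc2n(c1)[C@H]1[C@@H]([C@H]([C@H](O1)CO)F)O)[Cl:4]`.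

In kind, the step is a beta-hydride elimination at palladium. In the starting complex Pd5 bears a dimesityl imidazolylidene carbene and chloride. OrbMol v2 (a neural network potential) supplied the structures and energies. By the drawing, Pd5-H3 forms, and C3-H3 breaks; C3 joins Pd5 as part of the bound alkene. It is not drawn, but at the start H3 and C3 are already held by Pd5, an agostic contact. The atoms that carry the event are H3, C3 and C1, with Pd5 at the centre. The ester stays on C1, the ring system stays on C3, and the sugar ring keeps its connections.

The drawing leaves several matters open. Which positions do the groups take around the metal, and does any group change place on the way? At the start C1 stands across Pd5 from C6, at the end the former H3 from Cl4, and no rearranged form was examined. On which sides of the new double bond do the ester and the ring system come to lie? The bound alkene ends with its two groups on opposite sides of the double bond. How far has the hydrogen travelled at the top of the path, and how tightly does the metal hold it there? In the first minimum C3-H3 is 1.22 Å, at the saddle point 1.68 Å. Pd5-H3 is 1.55 Å at the transition state and 1.53 Å in the second minimum. The angle C3-H3-Pd5 is 86° in the transition structure and 62° in the second minimum. Does the chain tighten toward an alkene as the hydrogen departs? In the first minimum Pd5-C3 is 2.26 Å, at the saddle point 2.21 Å. Pd5-C1 is 2.04 Å in the first minimum, 2.14 Å at the saddle point and 2.26 Å in the second minimum. At the transition state C1-C3 reads 1.41 Å; it is 1.48 Å in the first minimum and 1.37 Å in the second minimum. Do the spectator ligands respond to the event at the metal? Pd5-C6 passes from 2.06 Å in the first minimum to 2.03 Å at the saddle point and to 1.99 Å in the second minimum. Pd5-Cl4 reads 2.37 Å in the transition structure, against 2.31 Å in the first minimum and 2.42 Å in the second minimum.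

How much energy does the passage over the transition state cost, and where does the step finish? A correction stage stands between the geometries and the energies. OrbMol v2 imitates ωB97M-V/def2-TZVPD, and a small network taught at this level on like steps corrected its electronic energies. Zero-point energy is missing from the electronic energies, and a hydrogen moves in this step. Gas-phase electronic energy is meant, measured from the starting minimum. The path passes over an activation barrier of 3.4 kcal/mol. The path began from one initial conformer. The step ends 9.6 kcal/mol below its start. The earlier and later steps of the cycle were not calculated.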